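You asked: how high is the barrier of this step, when one saddle point seems to carry several numbers?

Start with the step as drawn: `C1CC1/[CH:7]=[CH:5]/[CH:8]=[CH2:3].O=C[C:4](Cl)=[CH2:9]>>O=C[C@:4]1(Cl)[C@H:7](C2CC2)[CH:5]=[CH:8][CH2:3][CH2:9]1`. C7 carries the cyclopropyl group, and C4 carries a chlorine and the formyl group. C3 and C9 are methylene ends, and C5 and C8 lie between C7 and C3. The two bonds that form are C3-C9 and C7-C4, and they close a six-membered ring. In the same step C8-C5 gains double-bond character, while C5-C7, C3-C8 and C9-C4 each drop to a single bond.

As drawn, from left to right, this step is a Diels-Alder reaction.

The transition state in the calculation is endo, with the formyl group s-cis to the C9-C4 double bond, and its reacting atoms form a ring of six.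

The forecaster reasoned that the aldehyde and the chlorine would lower the acceptor orbital of the dienophile. It thought that the cyclopropyl group would raise the donor orbital of the diene, so the barrier should stay beneath that of an unactivated hydrocarbon pair. The forecaster expected the groups on C4 and C7 to add a small cost. The forecaster judged that turning two pi bonds into two sigma bonds would be strongly exothermic. It reasoned that the substituted ring carbons and the lost conjugation of the cyclopropyl group would give a bit of that back.

Now the convention: unless the sentence names something else, read every energy as electronic energy at ωB97M-V/def2-TZVP on geometries from B3LYP-D3(BJ)/def2-SVP in the gas phase and every barrier as measured from the separated molecules. The calculation gives a barrier of 13.3 kcal/mol at ωB97M-V/def2-TZVP//B3LYP-D3(BJ)/def2-SVP in the gas phase, in electronic energy, above the separated molecules. The blind forecast of 21.0 kcal/mol for the barrier in electronic energy above the separated molecules at ωB97M-V/def2-TZVP//B3LYP-D3(BJ)/def2-SVP in the gas phase came out 7.7 kcal/mol too high.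

Zero-point energy is the next term, and the saddle point then has a barrier of 15.3 kcal/mol at ωB97M-V/def2-TZVP//B3LYP-D3(BJ)/def2-SVP in the gas phase, in electronic energy with zero-point energy, above the separated molecules. Enthalpy comes next, with a barrier of 14.6 kcal/mol at ωB97M-V/def2-TZVP//B3LYP-D3(BJ)/def2-SVP in the gas phase, in enthalpy, above the separated molecules.

Next comes the activation quantity that enters the rate of the step, the difference between the saddle point and the starting point at a given temperature. The harmonic form yields a barrier of 28.6 kcal/mol at ωB97M-V/def2-TZVP//B3LYP-D3(BJ)/def2-SVP in the gas phase, in free energy (harmonic, 1 atm), above the separated molecules. Treating the low modes after Grimme yields a barrier of 29.3 kcal/mol at ωB97M-V/def2-TZVP//B3LYP-D3(BJ)/def2-SVP in the gas phase, in free energy (low modes after Grimme, 1 atm), above the separated molecules. The standard state is the remaining choice, with a barrier of 26.7 kcal/mol at ωB97M-V/def2-TZVP//B3LYP-D3(BJ)/def2-SVP in the gas phase, in free energy (harmonic, 1 M), above the separated molecules in the harmonic form and a barrier of 27.4 kcal/mol at ωB97M-V/def2-TZVP//B3LYP-D3(BJ)/def2-SVP in the gas phase, in free energy (low modes after Grimme, 1 M), above the separated molecules in the Grimme form.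

Every count up to here began at the separated molecules. The two partners also form a complex, and that minimum is a second starting point. From that complex the step shows a barrier of 16.4 kcal/mol at ωB97M-V/def2-TZVP//B3LYP-D3(BJ)/def2-SVP in the gas phase, in electronic energy, above the complex of the two partners. The same zero in free energy carries a barrier of 20.4 kcal/mol at ωB97M-V/def2-TZVP//B3LYP-D3(BJ)/def2-SVP in the gas phase, in free energy (harmonic, 1 M), above the complex of the two partners.

Where does the step lead? The path ends with a reaction energy of -43.2 kcal/mol at ωB97M-V/def2-TZVP//B3LYP-D3(BJ)/def2-SVP in the gas phase, in electronic energy, between the minima at the two ends of the path. The overall reaction has a reaction energy of -46.4 kcal/mol at ωB97M-V/def2-TZVP//B3LYP-D3(BJ)/def2-SVP in the gas phase, in electronic energy, between the separate, relaxed molecules of the two sides. The blind forecast of -38.0 kcal/mol for the reaction energy in electronic energy between the separate, relaxed molecules of the two sides at ωB97M-V/def2-TZVP//B3LYP-D3(BJ)/def2-SVP in the gas phase came out 8.4 kcal/mol too high.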